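What sits on or next to the reacting atoms in `N/[N:3]=[CH:4]\[CH2:5][CH:2]=O>>N[N:3]([CH:2]=O)[CH:4]=[CH2:5]`? N3 bears an amino group and is doubly bonded to C4. C4 bears one hydrogen and is singly bonded to C5, a methylene carbon. C5 carries C2, the carbon of a formyl group, which holds one hydrogen and a doubly bonded oxygen. A class means here the same pattern of bonds that form, break or change their order, between the same elements; its members are steps of two public data sets, computed anew.

What is the reactant? It is an open chain with two functions: a hydrazone at one end, its carbon-nitrogen double bond being N3-C4, and an aldehyde at the other end. The methylene carbon C5 stands between them.

Which bonds change, and between which atoms? One bond forms and one breaks. N3-C2 forms, joining the formyl carbon to the nitrogen that carries the amino group. C2-C5 breaks, and the formyl group is lost from the methylene carbon. C4-C5 rises to a double bond, and N3-C4 drops to a single bond.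

How do the reacting atoms relate to one another? They are N3, C4, C5 and C2, and at the saddle point they form a ring of four atoms. C4 lies between C5 and N3, so the formyl group passes from one neighbour of C4 to the other. No hydrogen changes its atom: C4 keeps its one hydrogen and C5 its two. The amino group stays on N3 in both structures.

What is new in the product? It is a formamide: N3 now bears the formyl group, the amino group and a vinyl group made of C4 and C5.

Gas phase, electronic energies, barriers from the minimum at the reactant end of the path; the geometries come from B3LYP-D3(BJ)/def2-SVP. From M06-2X/def2-TZVP to ωB97M-V/def2-TZVP this step's barrier goes from 55.8 kcal/mol to 57.1 kcal/mol: by +1.3 kcal/mol. Among the 282 steps of its class computed alike the median move is -0.1 kcal/mol; between -0.8 kcal/mol and +1.0 kcal/mol lie eight of ten: this step lies over the upper end of that span. Between M06-2X/def2-TZVP and ωB97M-V/def2-TZVP the class's median move is small, -0.1 kcal/mol: on a next step of this class computed alike it is the allowance that counts: 1.1 kcal/mol around the barrier at M06-2X/def2-TZVP with the median added, as in eight of ten or more of these steps. For this step the sum did not come within the allowance: 55.7 kcal/mol, 1.4 kcal/mol from its barrier at ωB97M-V/def2-TZVP; with nothing added the two barriers lie 1.3 kcal/mol apart; this step is one of the 282 steps counted.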